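Given the reaction `CC(C)[N:7]=[N+:2]=[N-:1].C/[CH:9]=[CH:3]/C=O>>CC(C)[N:7]1[N:2]=[N:1][C@@H:3](C=O)[C@@H:9]1C`, which bonds change, and how high is the barrier of this step?

Start with the groups on the reacting atoms. In the azide `CC(C)[N:7]=[N+:2]=[N-:1]`, N7 carries the isopropyl group and is joined to N2, and N2 is joined to the terminal nitrogen N1. N1 carries no substituent. As drawn, N2 bears the formal positive charge and N1 the formal negative charge. In the aldehyde `C/[CH:9]=[CH:3]/C=O`, C3 and C9 are the two carbons of the carbon-carbon double bond, which is drawn trans. C3 carries the formyl group and C9 carries the methyl group.

Now read the product `CC(C)[N:7]1[N:2]=[N:1][C@@H:3](C=O)[C@@H:9]1C`. The two ends of the azide chain have each found a carbon: N7 is bonded to C9, and N1 is bonded to C3. So the nitrogen with the isopropyl group lies next to the carbon with the methyl group, and the bare terminal nitrogen lies next to the carbon with the formyl group. Going round, N7, N2, N1, C3 and C9 make up a ring of five atoms, three nitrogens in a row and two carbons. Every atom of both reactants stays in this product, and its drawing has no formal charges.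

Two new bonds are needed. N7-C9 forms and N1-C3 forms, both in the same step. N7-N2 drops to a single bond, and C9-C3 drops to a single bond. N2-N1 is drawn as a double bond on both sides of the arrow. The carbon-oxygen double bond of the formyl group is drawn unchanged. At the saddle point N7, N2, N1, C3 and C9 form a ring of five atoms, and the carbon-oxygen double bond of the formyl group lies s-cis to the reacting C9-C3 bond. What remains is the height of this step.

Each number in a solvent rests on single points at the gas-phase geometries, in electronic energy at B3LYP-D3(BJ)/def2-SVP, and is set against the gas phase; the barrier is counted from the complex of the two partners; up to 0.5 kcal/mol counts as about the same. For this step the calculation finds a barrier of 15.4 kcal/mol in the gas phase. The conductor-like model lowers the barrier by 0.2 kcal/mol in acetonitrile and lowers it by 0.1 kcal/mol in toluene: both count as about the same as in the gas phase. The formyl group stays on C3 in the product as drawn. SMD lowers the barrier by 0.4 kcal/mol in acetonitrile and lowers it by 0.2 kcal/mol in toluene: both count as about the same as in the gas phase. The methyl group stays on C9 as drawn. For each solvent the two continuum models, the conductor-like one and SMD, give barriers within 0.5 kcal/mol of each other. The isopropyl group stays on N7 as drawn. By charge is meant the IAO charge. The labelled atoms are N7, N2 and N1 of the azide chain and C3 and C9 of the carbon-carbon double bond; N7-C9 and N1-C3 form at them, and N7-N2 and C9-C3 drop to single bonds. At the transition state the labelled atoms bear 0.30 e less charge, signs aside, than at the reactant end of the path. Take 100 steps computed alike whose labelled atoms bear over 0.10 e less charge, signs aside, at the transition state: acetonitrile in the conductor-like model lowers the barrier in 31 of them, leaves it about the same in 37 and raises it in 32; this step is among the 37 with about the same barrier; in SMD acetonitrile leaves this step's barrier about the same.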